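Start with the drawing, class, and read the groups off it: `COC[N:5]=[N+:6]=[N-:7].N#C[C:3]#[C:9]C#N>>COC[n:5]1[n:6][n:7][c:9](C#N)[c:3]1C#N`. On the left, N5 carries a methylene group, and that methylene carries a methoxy group. N6 stands in the middle of the nitrogen chain, and N7 sits at its open end with no substituent. In the other molecule, C3 and C9 are joined to each other, and each carries one cyano group. What has to change? N5 must bond to C3 and N7 must bond to C9, so a ring closes. Count the atoms of the ring in the product and you get five.

As drawn, from left to right, this step is a 1,3-dipolar cycloaddition of an azide to an alkyne. Partner A is `COC[N:5]=[N+:6]=[N-:7]`, which bears N5, N6 and N7, and partner B is `N#C[C:3]#[C:9]C#N`, which bears C3 and C9.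

That leaves you with some open questions. What does the transition state look like? How far has each new bond come there? Which partner gives electrons, and what does each partner pay to get into shape? One convention for everything that comes next: by bond order is meant the Wiberg bond order in the IAO basis, by charge the IAO charge, at B3LYP-D3(BJ)/def2-SVP.

Take the geometry. The optimised structure has lengths of 2.07 Å for N5-C3 and 2.26 Å for N7-C9 at the transition state. And the bond orders of those two contacts? The same structure carries an N5-C3 bond order of 0.33 and an N7-C9 bond order of 0.26. Put as progress, N5-C3 stands at 26% of its change in bond order, and N7-C9 stands at 20% of its change in bond order.

What about the bonds already present? In the drawing, partner B has a triple bond between C3 and C9, and partner A has a double bond between N6 and N7. At the saddle point you find a C3-C9 bond order of 2.23 and an N6-N7 bond order of 2.19.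

Where does this structure lie between reactant and product? On average the two forming bonds stand at 23% of their change in bond order, and the transition state is early. Does the path pass through stages? The path has a single stage.

Now, how high is the climb? For the energies, here the level is ωB97M-V/def2-TZVP//B3LYP-D3(BJ)/def2-SVP in the gas phase, energies are told in electronic energy and a barrier is measured from the complex of the two partners, save where something else is named. The calculation gives a barrier that comes to 17.8 kcal/mol in electronic energy above the complex of the two partners at ωB97M-V/def2-TZVP//B3LYP-D3(BJ)/def2-SVP in the gas phase.

Which way does charge go on the way up? Partner A has given up 0.18 e of charge at the transition state, and partner B has taken up 0.18 e of charge at the transition state. What about the frontier orbitals of the two partners? For the two possible pairings, the gap from the HOMO of partner B to the LUMO of partner A at B3LYP-D3(BJ)/def2-SVP, 8.2 eV, is larger than the gap from the HOMO of partner A to the LUMO of partner B at B3LYP-D3(BJ)/def2-SVP, 4.0 eV.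

And the price of bending each partner into shape? The electronic distortion energy of partner A at B3LYP-D3(BJ)/def2-SVP in the gas phase, 16.4 kcal/mol, is larger than that of partner B, 12.3 kcal/mol. Once the two bent partners interact, the 16.4 kcal/mol of electronic energy to distort partner A, the 12.3 kcal/mol of electronic energy to distort partner B and the electronic interaction energy of -18.5 kcal/mol between them add up to the barrier of 10.2 kcal/mol in electronic energy above the separated molecules at B3LYP-D3(BJ)/def2-SVP in the gas phase.

Finally, where does the step end? The path closes with a reaction energy of -69.6 kcal/mol in electronic energy between the minima at the two ends of the path at ωB97M-V/def2-TZVP//B3LYP-D3(BJ)/def2-SVP in the gas phase.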